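`CC[C@:3]12O[C@H:4]([CH:2]=[CH:6]1)[C:8](C(F)(F)F)=[C:1]2C(F)(F)F`

Which bonds have to be made and which broken among C3, C6, C4, C2, C1 and C8 in `CC[C@:3]12O[C@H:4]([CH:2]=[CH:6]1)[C:8](C(F)(F)F)=[C:1]2C(F)(F)F>>CC[c:3]1o[cH:4][c:8](C(F)(F)F)[c:1]1C(F)(F)F.[CH:6]#[CH:2]`?

As drawn, from left to right, this step is a retro-Diels-Alder loss of an alkyne from a 7-oxanorbornadiene to a furan.

What is the reactant? The molecule `CC[C@@:3]12[CH:6]=[CH:2][C@@H:4](O1)[C:8](C(F)(F)F)=[C:1]2C(F)(F)F` is a bridged bicycle with seven ring atoms, six carbons and one oxygen. C3 and C4 are its bridgeheads, and three bridges join them: the oxygen atom, the pair C6 and C2, and the pair C1 and C8. Each carbon bridge carries a double bond as drawn, C2-C6 in one and C1-C8 in the other. The six carbons form a six-membered ring, running C3, C6, C2, C4, C8, C1, and the oxygen spans that ring from C3 to C4.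

What comes out? One molecule becomes two. The furan `CC[c:3]1o[cH:4][c:8](C(F)(F)F)[c:1]1C(F)(F)F` keeps the five-membered ring made of the oxygen, C3, C1, C8 and C4, a ring already present in the reactant. The other fragment, `[CH:6]#[CH:2]`, is acetylene, made of C2 and C6 with their hydrogens.

Which bonds are lost? C3-C6 breaks and C4-C2 breaks. These two bonds are the links that tie the bridge of C2 and C6 to the bridgeheads. The step forms no new bond between atoms that were apart, and the two carbon-oxygen bonds at C3 and C4 stay in place.

Which bonds change their order? Four do. C2-C6 goes from a double bond to the triple bond of acetylene. C1-C8 drops to a single bond. C3-C1 rises to a double bond, and so does C8-C4, with the furan written in alternating double and single bonds.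

What do the reacting atoms carry? C3 bears an ethyl group beside the ring oxygen, while C4 bears a hydrogen atom in the matching position, so the two bridgeheads differ. C1 and C8 each bear a trifluoromethyl group: C1 stands next to the ethyl-bearing C3, and C8 stands next to the hydrogen-bearing C4. C2 and C6 each bear one hydrogen atom. All these groups stay on their carbons, so the furan has its ethyl group on C3, its hydrogen on C4 and its two trifluoromethyl groups on neighbouring ring carbons, C1 and C8.

At B3LYP-D3(BJ)/def2-SVP in the gas phase: electronic energies, counted from the minimum at the reactant end of the path; a bond's progress is the share made of its change in Wiberg bond order between the path's two ends. 35.2 kcal/mol up to the saddle point, +8.9 kcal/mol from end to end of the path. At the saddle point C3-C6 measures 2.14 Å (bond order 0.39) and C4-C2 measures 2.14 Å (bond order 0.39).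

On the mean the two breaking bonds have come 60% of their way at the saddle point; the 181 steps of its class computed alike show a median of 60%, eight of ten between 59% and 63%: this step lies at that median. Halved at the median of their reaction energies, +11.1 kcal/mol, these steps show a median of 60% at the saddle points of the less uphill half and of 61% in the other half: within a point of each other: in this class the two halves do not part; this step is of the less uphill half. Beside two other classes computed alike, from the most downhill on, each with its median reaction energy and the median of how far the bonds have come at its saddle points: a diimide reduction of an alkyne, 68 steps: -89.5 kcal/mol, 15%; a six-electron ring closure of a dienylketene to a cyclohexa-2,4-dienone, 118 steps: -28.6 kcal/mol, 27%; this step's class, 181 steps: +11.1 kcal/mol, 60%. A next step of this step's class has 3 points to allow for around the class's median: eight of ten or more of its steps keep within that.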